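In the dipole `C[N-:7][N+:3]#[C:8]c1ccc(F)cc1` the carbon C8 bears a para-fluorophenyl group and is joined to N3, while N7 carries a methyl group and a formal negative charge. In the alkyne `Br[C:2]#[CH:6]` the bromine sits on C2 and C6 bears a hydrogen. The product `C[n:7]1[n:3][c:8](-c2ccc(F)cc2)[c:2](Br)[cH:6]1` is a five-membered ring. Two bonds form: C8-C2 is a new bond, and N7-C6 is a new bond.

From the structures the forecaster reasoned that two new sigma bonds replace one pi bond of each partner. It reasoned that the ring closed in this way would gain extra stabilisation, so the reaction should release a great deal of energy. The forecaster thought that the aryl group spreads the charge of the dipole and that the methyl group keeps it reactive. The forecaster judged that bromine perturbs the alkyne only mildly. It also expected some added cost from aryl group and bromine ending up as neighbours. The forecaster assumed that dipoles of this kind distort easily, so the climb should be neither negligible nor prohibitive.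

Before any energy, the convention: what follows is electronic energy at ωB97M-V/def2-TZVP on geometries from B3LYP-D3(BJ)/def2-SVP in the gas phase wherever nothing else is named, with each barrier counted from the separated molecules. For the saddle point the calculation gives a 7.8 kcal/mol barrier in electronic energy above the separated molecules at ωB97M-V/def2-TZVP//B3LYP-D3(BJ)/def2-SVP in the gas phase. The blind forecast of 13.0 kcal/mol for the barrier in electronic energy above the separated molecules at ωB97M-V/def2-TZVP//B3LYP-D3(BJ)/def2-SVP in the gas phase came out 5.2 kcal/mol too high. The ring closure itself comes with a -118.1 kcal/mol reaction energy in electronic energy between the separate, relaxed molecules of the two sides at ωB97M-V/def2-TZVP//B3LYP-D3(BJ)/def2-SVP in the gas phase. On this second quantity, the blind forecast of -78.0 kcal/mol for the reaction energy in electronic energy between the separate, relaxed molecules of the two sides at ωB97M-V/def2-TZVP//B3LYP-D3(BJ)/def2-SVP in the gas phase came out 40.1 kcal/mol too high.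

From where is the barrier counted? A second starting point yields a 12.1 kcal/mol barrier in electronic energy above the complex of the two partners at ωB97M-V/def2-TZVP//B3LYP-D3(BJ)/def2-SVP in the gas phase. At the level of the geometries, counted from the complex of the two partners the barrier in electronic energy at B3LYP-D3(BJ)/def2-SVP in the gas phase is 6.2 kcal/mol higher than counted from the separated molecules. Keep basis-set superposition in mind: with a double-zeta basis, partners that sit close use each other's basis functions, so the complex and the saddle point both come out a few kcal/mol too low relative to the separated molecules.

The next variable is the level of theory on fixed geometries: keeping the structures of the saddle point and of the minima on both sides as B3LYP-D3(BJ)/def2-SVP gave them, the barrier in electronic energy above the separated molecules in the gas phase is 4.3 kcal/mol at B3LYP-D3(BJ)/def2-SVP, 10.4 kcal/mol at B3LYP/6-31G(d), 3.1 kcal/mol at B3LYP-D3(BJ)/6-31G(d), 9.0 kcal/mol at M06-2X/def2-TZVP and 7.8 kcal/mol at ωB97M-V/def2-TZVP. Against the geometry's own level, going from B3LYP-D3(BJ)/def2-SVP to B3LYP/6-31G(d)//B3LYP-D3(BJ)/def2-SVP, in electronic energy in the gas phase, raises the barrier, counted from the separated molecules, by 6.1 kcal/mol. With the dispersion correction kept, going from B3LYP-D3(BJ)/def2-SVP to B3LYP-D3(BJ)/6-31G(d)//B3LYP-D3(BJ)/def2-SVP, in electronic energy in the gas phase, lowers the barrier, counted from the separated molecules, by 1.2 kcal/mol. For the remaining functional, going from B3LYP-D3(BJ)/def2-SVP to M06-2X/def2-TZVP//B3LYP-D3(BJ)/def2-SVP, in electronic energy in the gas phase, raises the barrier, counted from the separated molecules, by 4.7 kcal/mol.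

The medium comes at the end. For acetonitrile, going from the gas phase to a conductor-like polarizable continuum model of acetonitrile at B3LYP-D3(BJ)/def2-SVP, in electronic energy, raises the barrier, counted from the separated molecules, by 1.2 kcal/mol, and going from the gas phase to the SMD (solvation model based on density) continuum model of acetonitrile at B3LYP-D3(BJ)/def2-SVP, in electronic energy, moves the barrier, counted from the separated molecules, by 0.6 kcal/mol, which counts as about the same. For toluene, going from the gas phase to a conductor-like polarizable continuum model of toluene at B3LYP-D3(BJ)/def2-SVP, in electronic energy, moves the barrier, counted from the separated molecules, by 0.7 kcal/mol, which counts as about the same, and going from the gas phase to the SMD (solvation model based on density) continuum model of toluene at B3LYP-D3(BJ)/def2-SVP, in electronic energy, moves the barrier, counted from the separated molecules, by 0.5 kcal/mol, which counts as about the same.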